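Student: How close can somebody come to this rearrangement's transition state from the drawn structures alone?

Let us begin with what the forecaster had in hand. It saw the reactant `C[C:7]([O:6][C@@H:1](C1CC1)[CH:8]=[CH2:2])=[CH2:4]` and the product `C[C:7](=[O:6])[CH2:4][CH2:2]/[CH:8]=[CH:1]/C1CC1`, the list of bonds that change, and the chair shape of the ring of six reacting atoms. It saw no energy, no distance and no bond order.

From the drawings anyone can follow the change. O6 links C1 to C7. C1 carries a cyclopropyl ring and the vinyl group made of C8 and C2. C7 carries a methyl group and the methylene end C4. In the step C4-C2 forms and O6-C1 breaks. C7-O6 rises to a double bond and C1-C8 rises to a double bond. C4-C7 drops to a single bond, and C8-C2 drops to a single bond as well. The product is a ketone with an alkene next to the cyclopropyl ring.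

Now the reasoning. The forecaster reasoned that the new carbonyl group would drive the step toward the product. It thought that a shift of this kind, with such a driving force, would put its saddle point roughly midway. The forecaster argued that the methyl group on C7 should bring the barrier down. It expected the cyclopropyl group on C1 to help more, because C1 was thought to take on partial positive character as the bond to oxygen stretches. The forecaster concluded that the cleavage would run further, and that both distances would come out long for such a shift.

On to the optimised saddle point, starting with its geometry. The forming bond appears as C4-C2 measuring 2.44 Å at the transition state, against C4-C2 measuring 1.54 Å at the product end of the path. The blind forecast of 2.30 Å for C4-C2 at the transition state is 0.14 Å shorter than the calculated value and counts as a hit. The breaking bond starts as O6-C1 measuring 1.43 Å at the reactant end of the path, and the saddle point has O6-C1 measuring 1.93 Å at the transition state. For this distance, the forecast of 1.98 Å for O6-C1 is 0.05 Å longer than the calculated value and counts as a hit. The structure carries a single imaginary frequency of 377i cm-1, and in that motion C4-C2 makes up 51% of the stretching of the two forming and breaking bonds in the imaginary mode.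

How far have the bonds come at that point? A word on the measures is needed: the bond orders are of Wiberg's kind, in the IAO basis and the charges are IAO charges, at B3LYP-D3(BJ)/def2-SVP. The calculation finds C4-C2 with a bond order of 0.27 at the transition state and O6-C1 with a bond order of 0.42. Expressed as progress, C4-C2 has made 27% of its change in bond order, while O6-C1 has made 55% of its change in bond order. Over both bonds, the two forming and breaking bonds have made 41% of their change in bond order on average. On where the saddle point lies along the way, the blind forecast that the transition state would be central holds: the saddle point is central.

What remains is the height of the climb. The convention for the energies is this: the level is ωB97M-V/def2-TZVP//B3LYP-D3(BJ)/def2-SVP in the gas phase and the energies are given in electronic energy, unless something else is named; a barrier is counted from the reactant at its lowest located minimum. The step ends with a -20.8 kcal/mol reaction energy in electronic energy between the separate, relaxed molecules of the two sides at ωB97M-V/def2-TZVP//B3LYP-D3(BJ)/def2-SVP in the gas phase. A continuum of solvent was tried too: going from the gas phase to the SMD (solvation model based on density) continuum model of toluene at B3LYP-D3(BJ)/def2-SVP, in electronic energy, lowers the barrier, counted from the reactant at its lowest located minimum, by 1.3 kcal/mol. The methods spread as follows: on the geometries optimised at B3LYP-D3(BJ)/def2-SVP, the saddle point's and those of the minima on both sides, the barrier in electronic energy above the reactant at its lowest located minimum in the gas phase comes to 24.4 kcal/mol at B3LYP-D3(BJ)/def2-SVP, 23.0 kcal/mol at B3LYP-D3(BJ)/6-31G(d), 31.2 kcal/mol at M06-2X/6-31G(d), 30.5 kcal/mol at M06-2X/def2-TZVP and 29.6 kcal/mol at ωB97M-V/def2-TZVP. The blind forecast of 26.5 kcal/mol for the barrier in electronic energy above the reactant at its lowest located minimum at ωB97M-V/def2-TZVP//B3LYP-D3(BJ)/def2-SVP in the gas phase lies 3.1 kcal/mol under the calculated value.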